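`N#CCC/[C:6]([CH2:8]CC#N)=[O+:9]/[O-:2]`

Notes to self on this step. H8-O2 has to form and H8-C8 has to break: those are the two bonds drawn as made and lost. Here is the reaction as drawn: `N#CCC/[C:6]([CH2:8]CC#N)=[O+:9]/[O-:2]>>N#CCC/[C:6](=[CH:8]/CC#N)[O:9][OH:2]`. As drawn, from left to right, this step is a 1,4-shift of a hydrogen from the syn alkyl group of a carbonyl oxide to its end oxygen.

Left side, atom by atom. C6 is the central carbon, and it carries O9 and two carbon arms. O9 is bonded to O2, and this pair of oxygens holds the formal charges: plus on O9, minus on O2. C8 is the carbon of one arm that is bonded to C6. It is a methylene carbon holding H8 and one other hydrogen, and its other neighbour is a second methylene carbon with a cyano group. The other arm on C6 is drawn with the same atoms, two methylene carbons and a cyano group.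

Right side. The former H8 now stands on O2, and both oxygens are neutral as drawn. C8 keeps one hydrogen. C6-O9 drops to a single bond and C8-C6 rises to a double bond. The cyano groups stay as they are in the drawing. Read along the chain, C8, C6, O9 and O2 are four atoms in a row, and H8 goes from one end of that row to the other. So the moving atom to watch is H8, with its distances to C8 and to O2.

Conventions, for my later self. For everything below, energies are given in electronic energy at B3LYP-D3(BJ)/def2-SVP in the gas phase, unless something else is named, and a barrier is counted from the minimum at the reactant end of the path. Also, by bond order is meant the Wiberg bond order in the IAO basis, by charge the IAO charge. As for the profile, the path has a single stage.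

Now to H8 and its two neighbours, C8 and O2. 3% into the stretch of the path in which the bonds change, the electronic energy at B3LYP-D3(BJ)/def2-SVP in the gas phase stands at 5.2 kcal/mol above the minimum at the reactant end of the path; H8-O2 is 1.90 Å long (bond order 0.07), H8-C8 is 1.11 Å long (0.84).

Where does the transition state lie? The transition state comes at 37% of the stretch of the path in which the bonds change. And what do H8-O2 and H8-C8 look like at that saddle point? 37% into the stretch of the path in which the bonds change, the electronic energy at B3LYP-D3(BJ)/def2-SVP in the gas phase stands at 18.8 kcal/mol above the minimum at the reactant end of the path; H8-O2 is 1.31 Å long (bond order 0.41), H8-C8 is 1.39 Å long (0.46). How far have the bond changes come there, taken on average? Judged by how far the bond changes have come at the transition state, 48% on average (under 40% early, over 60% late), the transition state is central; the per cent of the stretch says where it lies on the way, which is another measure.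

How high is the barrier? The climb comes out as an 18.8 kcal/mol barrier in electronic energy above the minimum at the reactant end of the path at B3LYP-D3(BJ)/def2-SVP in the gas phase. Beside it stands an 18.4 kcal/mol barrier in electronic energy above the minimum at the reactant end of the path at ωB97M-V/def2-TZVP//B3LYP-D3(BJ)/def2-SVP in the gas phase.

One more look at H8-O2 and H8-C8. 73% into the stretch of the path in which the bonds change, the electronic energy at B3LYP-D3(BJ)/def2-SVP in the gas phase stands at 5.9 kcal/mol above the minimum at the reactant end of the path; H8-O2 is 1.00 Å long (bond order 0.76), H8-C8 is 1.88 Å long (0.09). The point at 73% of that stretch is not the path's end: its energy stands 17.6 kcal/mol above the minimum at the product end of the path. For the step as a whole, the calculation gives a -11.7 kcal/mol reaction energy in electronic energy between the minima at the two ends of the path at B3LYP-D3(BJ)/def2-SVP in the gas phase.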